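Notes to self, groups first, straight from the drawing: `c1c(NC[C:4]#[CH:6])ccc(Cn2nc(-c3ccc(o3)CO)c3c2cccc3)c1.c1cc(OC)ccc1[N:1]=[N+:5]=[N-:2]>>c1cc(ccc1-[n:1]1[cH:6][c:4](CNc2ccc(cc2)Cn2c3ccccc3c(n2)-c2oc(cc2)CO)[n:2][n:5]1)OC`. C6 is the terminal alkyne carbon and carries hydrogen. C4 carries a methylene group, and that methylene bears an amine nitrogen attached to an aryl ring. The furan ring with its hydroxymethyl group and the fused ring system sit several bonds from C4. On the azide, N1 carries the anisyl ring, N5 is the central nitrogen and N2 is the terminal one.

The drawing shows a cycloaddition of an azide to a terminal alkyne that gives the 1,4-triazole.

Two bonds form, C6-N1 and C4-N2, and no bond breaks. The product carries a five-membered triazole ring.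

The forecaster saw the drawings, the bonds that change, the method and the questions, but no number. The forecaster judged the alkyne unactivated, since its substituent would offer no conjugation with the triple bond. The forecaster reasoned that the methoxy group should barely change the barrier. It thought the main cost should be distorting the two partners, bending the azide most of all. It thought the many aromatic rings should give the paired reactants extra stabilising contacts. It reasoned that some of this gain should be lost at the transition state, which should raise the apparent barrier. The forecaster reasoned that the substituent on C4 should slightly lengthen C4-N2. It expected C6 to approach N1 more closely. OrbMol v2 (a neural network potential) yielded energies and structures. The potential stands in for ωB97M-V/def2-TZVPD. Geometries and energies both carry a correction from a small network taught on like steps at the potential's target DFT level.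

Now the saddle point. The optimised structure has 2.13 Å for C6-N1 and 2.14 Å for C4-N2 at the transition state. The forecast of 2.13 Å for C6-N1 turned out right to the printed digit. For the other new bond, the guess of 2.20 Å for C4-N2 ended up 0.06 Å too long. The finished ring has a C6-N1 distance of 1.35 Å at the path's product end and C4-N2 measuring 1.36 Å at the end of the path.

How much bonding is there at the transition state? Wiberg bond orders and charges are from GFN2-xTB. Back at the saddle point, the new bonds carry a bond order of 0.25 for C6-N1 at the saddle point and a bond order of 0.27 for C4-N2. The alkyne unit shows a bond order of 2.58 for C6-C4. The azide chain shows a bond order of 1.45 for N1-N5 and a bond order of 2.06 for N5-N2.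

Where does charge go between the partners? The substrate has given up electron density at the transition state, and the anisyl azide has taken up electron density at the transition state.

Next question: how high is the step? Barriers are counted from the complex of the two partners, as gas-phase electronic energy. The calculation comes out with an activation barrier of 27.6 kcal/mol. The blind forecast of 23.0 kcal/mol for the barrier turned out 4.6 kcal/mol too low. And the balance of the whole step is a -67.6 kcal/mol reaction energy, between the two end minima. Just one starting conformer and arrangement of the partners was followed. A hydrogen bond that is not drawn joins a hydroxyl hydrogen to a bridging oxygen at all three points.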